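The reactant `N#[C:4][CH2:8][CH:3](O)[OH:5]` carries two hydroxyl groups on C3, one of them with the oxygen O5. Next to C3 stands the methylene carbon C8, and C8 bears the cyano group, whose carbon is C4. The products are the enol `O[CH:3]=[CH2:8]` and `N#[C:4][OH:5]`. Reading one side against the other, O5-C4 forms, C8-C4 breaks and C3-O5 breaks, while C3-C8 rises to a double bond. No hydrogen changes its place. The reacting atoms C3, C8, C4 and O5 form a ring of four atoms at the transition state.

From the structures alone, the forecaster expected a costly step. It reasoned that the forming and breaking bonds in so small a ring could not overlap well. The forecaster thought that the cyano carbon would accept the lone pair of the oxygen, and that the second hydroxyl group on C3 would support positive character there as O5 leaves. These features were expected to ease the cost somewhat, yet the barrier was still expected to lie above what pericyclic reactions usually ask for. On the sequence, the forecaster reasoned that the move of the oxygen would come first, since it has this help at both of its ends. The bond between C8 and C4 was expected to resist until the new bond to oxygen had largely formed. The forecaster pictured a path in two stages, oxygen transfer and then scission of the carbon chain. It reasoned that the transition state should sit midway, because the cleavage of the carbon chain would be deferred.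

Now the path itself, from the reactant end. For what comes next, energies are given in electronic energy at B3LYP-D3(BJ)/def2-SVP in the gas phase, unless something else is named, and a barrier is counted from the minimum at the reactant end of the path. As to the measure of bonding, the bond orders are of Wiberg's kind, in the IAO basis. What to look at near the start of the stretch is the distance from the oxygen to the cyano carbon, beside the two other distances of the ring: 2% into the stretch of the path in which the bonds change, the electronic energy at B3LYP-D3(BJ)/def2-SVP in the gas phase stands at 25.3 kcal/mol above the minimum at the reactant end of the path; O5-C4 is 2.09 Å long (bond order 0.08), C8-C4 is 1.48 Å long (1.03), C3-O5 is 1.50 Å long (0.89).

How high does the path go from there? The top of the profile corresponds to a barrier of 73.7 kcal/mol in electronic energy above the minimum at the reactant end of the path at B3LYP-D3(BJ)/def2-SVP in the gas phase. A second functional on the same geometry yields a barrier of 79.1 kcal/mol in electronic energy above the minimum at the reactant end of the path at ωB97M-V/def2-TZVP//B3LYP-D3(BJ)/def2-SVP in the gas phase. As for the height, the blind forecast of 52.0 kcal/mol for the barrier in electronic energy above the minimum at the reactant end of the path at B3LYP-D3(BJ)/def2-SVP in the gas phase was 21.7 kcal/mol too low.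

Where on the stretch does this top lie? In the calculation, the transition state comes at 43% of the stretch of the path in which the bonds change. The blind forecast that the transition state would be central holds: judged by how far the bond changes have come, the transition state is central.

The next question is whether the two cleavages go hand in hand. For the bond from C3 to oxygen, C3-O5 reaches half of its change at 37% of the stretch of the path in which the bonds change. For the bond that holds the cyano group, C8-C4 reaches half of its change at 68% of that stretch. Concerning the sequence of the two: the blind forecast that C3-O5 would change before C8-C4 along the path holds: along the path C8-C4 lags behind C3-O5. The new bond to oxygen can be set against the same carbon-carbon bond, and here along the path O5-C4 changes before C8-C4.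

Does this sequence divide the path into parts? The blind forecast that the path would run in two stages does not hold: the path has a single stage.

What remains is the product end, where the two fragments can be inspected through the same three distances: 100% into the stretch of the path in which the bonds change, the electronic energy at B3LYP-D3(BJ)/def2-SVP in the gas phase stands at 46.6 kcal/mol above the minimum at the reactant end of the path; O5-C4 is 1.31 Å long (bond order 1.13), C8-C4 is 2.37 Å long (0.08), C3-O5 is 2.54 Å long (0.02).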